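Here is today's case, so look at it closely: `[n:9]1[c:11]([n:1][n:2][c:3]([n:7]1)-c1ccc(cc1)C(=O)Nc1nc(NC2CCCC2)ncc1C(=O)N)C.O(C)[CH:10]=[CH2:8]>>[N:1]1=[N:2][C@@:3]2(c3ccc(C(=O)Nc4c(cnc(n4)NC4CCCC4)C(N)=O)cc3)[N:7]=[N:9][C@@:11]1([C@@H:10]([CH2:8]2)OC)C`.

The forecaster thought at once that the electron-poor tetrazine ring would act as the diene across C3 and C11. It expected the electron-rich enol ether to act as the dienophile. The forecaster was given the structures, the changing bonds, the method and what was asked, and no number. It expected electrons to flow from the highest filled orbital of the vinyl ether into the low-lying empty orbital of the tetrazine.

What did that suggest for the two new bonds? The forecaster reasoned that the methoxy group would push electron density onto the terminal carbon C8. That should make C8 the nucleophilic end of the alkene. The forecaster judged C3 to be the more electrophilic ring carbon because the aryl ring should be mildly withdrawing. It thought that the methyl group on C11 would donate electrons. C10 should then bond less closely to C11. So the forecaster expected C3-C8 to be clearly shorter than C11-C10 at the transition state.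

And how high should the barrier be? The forecaster reasoned that the tetrazine would be only modestly activated, since one methyl and one aryl substituent would be no strong acceptors. It judged the enol ether a fairly good partner. The forecaster argued that attraction between the flat substrate and its partner would add to the barrier. The forecaster concluded with one figure for the barrier.

Now leave the forecast and read the drawing for yourself. The substrate holds a six-membered ring of four nitrogens and two carbons. One ring carbon, C3, bears the aryl group, and the other, C11, bears the methyl group. In the methyl vinyl ether, C10 carries the methoxy group and C8 is the methylene carbon. Two bonds form, C3-C8 and C11-C10. In the product, C8-C10 is a single bond, while N9-N7 and N2-N1 are double bonds. This is a cycloaddition of an alkene to a tetrazine, as far as the bicycle that still holds nitrogen. The neural network potential OrbMol v2 yielded energies and geometries. The potential was built to copy ωB97M-V with def2-TZVPD. A small network trained on similar steps at the potential's target DFT level corrected geometries and energies alike.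

What does the saddle point look like? The optimised structure shows C3-C8 measuring 2.00 Å in the transition state. The guess of 2.05 Å for C3-C8 is 0.05 Å longer than the calculated value. Now the other new bond: here you find C11-C10 at 2.20 Å at the saddle. The guess of 2.47 Å for C11-C10 is 0.27 Å longer than the calculated value. On the product side you read C3-C8 measuring 1.55 Å at the end of the path and C11-C10 measuring 1.56 Å at the end of the path.

How far have the bonds changed at the saddle point? The charges and the Wiberg bond orders come from GFN2-xTB. For the new bonds, the calculation gives a C3-C8 bond order of 0.40 at the saddle point beside a C11-C10 bond order of 0.26. Around C3 you find an N7-C3 bond order of 1.19 and a C3-N2 bond order of 1.17. Around C11 you find a C11-N9 bond order of 1.24 and a C11-N1 bond order of 1.24. Between the ring nitrogens stand an N9-N7 bond order of 1.54 and an N2-N1 bond order of 1.56. The alkene carbons show a C8-C10 bond order of 1.44.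

Now the energies. Keep in mind that counting starts at the complex of the two partners, with gas-phase electronic energy. The step comes with an energy of reaction of -10.2 kcal/mol, between the two end minima. And the climb? The calculation puts it at an activation barrier of 22.5 kcal/mol. The blind forecast of 16.5 kcal/mol for the barrier lies 6.0 kcal/mol under the calculated value. A single conformer and arrangement of the partners was followed, and a lower one is not ruled out.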